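A: Three bonds are drawn as changing in `C[Se@@:2](=[O:1])[C@@:9](C)(C=O)[CH3:6]>>C[Se:2][OH:1].C[C:9](C=O)=[CH2:6]`: H6-O1 forms, H6-C6 breaks and C9-Se2 breaks.

B: Read the left side for me.

A: In `C[Se@@:2](=[O:1])[C@@:9](C)(C=O)[CH3:6]`, Se2 carries a methyl group, the doubly bonded O1 and C9. C9 carries a second methyl group, a carbonyl group and C6, and H6 is bonded to C6.

B: Now the right side.

A: There stand `C[Se:2][OH:1]`, with the former H6 now on O1, and `C[C:9](C=O)=[CH2:6]`. Se2-O1 drops to a single bond and C6-C9 rises to a double bond.

B: Name the step.

A: As drawn, from left to right, this step is a selenoxide syn elimination.

B: Now the reacting atoms at the transition state.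

A: O1, Se2, C9, C6 and H6 form a ring of five atoms there, and the shape is s-trans: the carbonyl group on C9 has its oxygen on the side of its bond to C9 away from the forming double bond C6-C9.

B: Give me the terms for the numbers.

A: The level is B3LYP-D3(BJ)/def2-SVP in the gas phase and the energies are given in electronic energy, unless something else is named; a barrier is counted from the minimum at the reactant end of the path. By bond order is meant the Wiberg bond order in the IAO basis.

B: Start the walk along the path with H6-O1, H6-C6 and C9-Se2.

A: 26% into the stretch of the path in which the bonds change, the electronic energy at B3LYP-D3(BJ)/def2-SVP in the gas phase stands at 8.2 kcal/mol above the minimum at the reactant end of the path; H6-O1 is 1.85 Å long (bond order 0.09), H6-C6 is 1.12 Å long (0.85), C9-Se2 is 2.44 Å long (0.55).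

B: Where does the transition state lie on that stretch?

A: The transition state comes at 54% of the stretch of the path in which the bonds change.

B: How high does it stand?

A: The calculation gives a barrier of 13.2 kcal/mol in electronic energy above the minimum at the reactant end of the path at B3LYP-D3(BJ)/def2-SVP in the gas phase. Beside it stands a barrier of 22.6 kcal/mol in electronic energy above the minimum at the reactant end of the path at ωB97M-V/def2-TZVP//B3LYP-D3(BJ)/def2-SVP in the gas phase.

B: How far have the three drawn bonds come in bond order there?

A: The three forming and breaking bonds have made 45% of their change in bond order at the transition state, on average: by that measure (under 40% early, over 60% late) it is central; where it lies on the way, in per cent of the stretch, is another measure.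

B: Do H6-C6 and H6-O1 change together or one after the other?

A: Along the path H6-C6 and H6-O1 change together.

B: At which point of the stretch is C9-Se2 half changed?

A: C9-Se2 is half changed at 52% of the stretch of the path in which the bonds change. The path runs in one stage.

B: Now H6-O1, H6-C6 and C9-Se2 once more, in the closing part of the stretch.

A: 98% into the stretch of the path in which the bonds change, the electronic energy at B3LYP-D3(BJ)/def2-SVP in the gas phase stands at 3.4 kcal/mol below the minimum at the reactant end of the path; H6-O1 is 0.98 Å long (bond order 0.80), H6-C6 is 1.94 Å long (0.07), C9-Se2 is 2.99 Å long (0.05). At 98% of that stretch the path is not yet at its end: the energy there lies 5.9 kcal/mol above the minimum at the product end of the path. Computed for the step is a -9.3 kcal/mol reaction energy in electronic energy between the minima at the two ends of the path at B3LYP-D3(BJ)/def2-SVP in the gas phase.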